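`CC(C)O[C@H]1C[C@H:7]2[N:1]=[N:2][C@@H:3]1[CH:5]=[N:4]2`

Look at the two bridgehead carbons of this bicycle, C3 and C7, in the reaction as drawn: `CC(C)O[C@H]1C[C@H:7]2[N:1]=[N:2][C@@H:3]1[CH:5]=[N:4]2>>CC(C)O[C@H]1C[CH:7]=[N:4][CH:5]=[CH:3]1.[N:2]#[N:1]`. What sits on them? C3 carries N2 of the nitrogen bridge, C5 of the carbon-nitrogen bridge, and a ring carbon that bears the isopropoxy group. C7 carries N1, N4 and a methylene group. You therefore have an ether oxygen one carbon away from C3, and no such group beside C7.

What has to change? Two bonds break. C3-N2 breaks, and N1-C7 breaks. C3-C5 rises to a double bond, C7-N4 rises to a double bond, and N4-C5 drops to a single bond. N2-N1 leaves as the triple bond of dinitrogen. The ring that stays behind has six atoms, one of them nitrogen, and it still carries the isopropoxy group.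

As drawn, from left to right, this step is a retro-Diels-Alder loss of dinitrogen from the bridged adduct of an azine and an alkene or allene.

Now two questions for you. How high is the saddle point between these two ends? And when somebody says "the barrier", which number do they mean?

We start with our setting: the setting, unless another is named: electronic energy, ωB97M-V/def2-TZVP//B3LYP-D3(BJ)/def2-SVP, the gas phase, with a barrier measured from the reactant at its lowest located minimum. In that setting the calculation gives a 10.5 kcal/mol barrier at ωB97M-V/def2-TZVP//B3LYP-D3(BJ)/def2-SVP in the gas phase, in electronic energy, above the reactant at its lowest located minimum.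

Now walk through the kinds of energy, one at a time. What happens with zero-point energy? You get an 8.5 kcal/mol barrier at ωB97M-V/def2-TZVP//B3LYP-D3(BJ)/def2-SVP in the gas phase, in electronic energy with zero-point energy, above the reactant at its lowest located minimum. Put as a shift, the barrier, counted from the reactant at its lowest located minimum, falls by 2.0 kcal/mol when electronic energy with zero-point energy takes the place of electronic energy at B3LYP-D3(BJ)/def2-SVP in the gas phase.

Next stands the enthalpy. The enthalpy of activation is the enthalpy of the saddle point minus that of the reactant, which means the electronic energy of each with its zero-point and thermal terms included. For this step the computed value is an 8.8 kcal/mol barrier at ωB97M-V/def2-TZVP//B3LYP-D3(BJ)/def2-SVP in the gas phase, in enthalpy, above the reactant at its lowest located minimum. As a shift, the barrier, counted from the reactant at its lowest located minimum, falls by 1.7 kcal/mol when enthalpy takes the place of electronic energy at B3LYP-D3(BJ)/def2-SVP in the gas phase.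

And free energy? Here the calculation has an 8.1 kcal/mol barrier at ωB97M-V/def2-TZVP//B3LYP-D3(BJ)/def2-SVP in the gas phase, in free energy (harmonic, 1 atm), above the reactant at its lowest located minimum.

What about the low modes? Treated by the second recipe, they give an 8.2 kcal/mol barrier at ωB97M-V/def2-TZVP//B3LYP-D3(BJ)/def2-SVP in the gas phase, in free energy (low modes after Grimme, 1 atm), above the reactant at its lowest located minimum.

One choice remains, the standard state. With the harmonic treatment, that choice gives an 8.1 kcal/mol barrier at ωB97M-V/def2-TZVP//B3LYP-D3(BJ)/def2-SVP in the gas phase, in free energy (harmonic, 1 M), above the reactant at its lowest located minimum. With the low modes treated as before, you arrive at an 8.2 kcal/mol barrier at ωB97M-V/def2-TZVP//B3LYP-D3(BJ)/def2-SVP in the gas phase, in free energy (low modes after Grimme, 1 M), above the reactant at its lowest located minimum.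

Where does the step lead? The step has a reaction energy of -36.3 kcal/mol at ωB97M-V/def2-TZVP//B3LYP-D3(BJ)/def2-SVP in the gas phase, in electronic energy, between the minima at the two ends of the path. It also has a reaction energy of -34.8 kcal/mol at B3LYP-D3(BJ)/def2-SVP in the gas phase, in electronic energy, between the minima at the two ends of the path.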